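`CCC(=O)[C:8]1=[C:7](OC)[CH2:4][N:2]=[N:1][CH2:6]1>>CCC(=O)[C:8]([C:7](OC)=[CH2:4])=[CH2:6].[N:2]#[N:1]`

`CCC[C:8]1=[C:7](OC)[CH2:4][N:2]=[N:1][CH2:6]1>>CCC[C:8]([C:7](OC)=[CH2:4])=[CH2:6].[N:2]#[N:1]`

As drawn, from left to right, either reaction is a retro-Diels-Alder loss of dinitrogen from a 3,6-dihydropyridazine to a diene.

The two structures differ in one group: C8 bears a propanoyl group, attached through its carbonyl carbon, in the propanoyl member and a propyl group in the propyl member. Each reactant is a six-membered ring holding two adjacent nitrogen atoms. Around the ring run C8, C7, C4, N2, N1 and C6, with N1 and N2 joined by a double bond and C7 and C8 joined by another. C7 bears a methoxy group; C4 and C6 are methylene carbons, bonded to N2 and N1 respectively. In both members two bonds break, C4-N2 and C6-N1, and N1 and N2 leave as dinitrogen, drawn with a triple bond. In the same step C7-C8 drops to a single bond, while C4-C7 and C8-C6 each rise to a double bond. The varied group stands on neither atom of a breaking bond: its carbon neighbour C8 is bonded to C6, which loses its bond to N1. The remaining product of each member is an open-chain diene with methylene ends at C4 and C6, the methoxy group on C7 and the varied group on C8.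

The geometries come from B3LYP-D3(BJ)/def2-SVP for both levels; at 1.0 kcal/mol or less a gap counts as too close to call; all barriers here are electronic energies in the gas phase; a barrier means, for both members, the height above the reactant at its lowest located minimum.

The propanoyl member comes to a barrier of 11.4 kcal/mol at B3LYP-D3(BJ)/def2-SVP, the propyl member to one of 9.7 kcal/mol: the propyl member has the lower barrier, by 1.7 kcal/mol.

The propanoyl member's barrier stands at 14.7 kcal/mol and the propyl member's at 13.3 kcal/mol at ωB97M-V/def2-TZVP; between the two lies a gap of 1.4 kcal/mol, the propyl member being the lower.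

Between B3LYP-D3(BJ)/def2-SVP and ωB97M-V/def2-TZVP the two barriers move by +3.3 kcal/mol (the propanoyl member) and +3.6 kcal/mol (the propyl member); with its sign, as the propyl member's barrier less the propanoyl member's, the gap reads -1.7 kcal/mol and then -1.4 kcal/mol: a move of 0.3 kcal/mol.

With 315 pairs of 253 reactions of this class counted, the median size of a barrier's move is 3.4 kcal/mol, that of a gap's move 0.4 kcal/mol; 0.8 kcal/mol or less is the move of eight gaps in ten; the order that is called at B3LYP-D3(BJ)/def2-SVP, in 144 pairs, stands at ωB97M-V/def2-TZVP in 120, is turned round in none and is too close to call in 24; this pair is among those counted.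

If a further pair of this class is in question, take the gap at B3LYP-D3(BJ)/def2-SVP as the estimate of the gap at ωB97M-V/def2-TZVP, usually to within 0.8 kcal/mol; a single barrier is another matter: its median move, 3.4 kcal/mol, is at least twice the gap's, 0.4 kcal/mol; these numbers are on the change of level alone, not on how true either level is.

This pair's own move of the gap, 0.3 kcal/mol, lies within the 0.8 kcal/mol that covers eight cases of ten; the pair's order holds: the propyl member has the lower barrier at B3LYP-D3(BJ)/def2-SVP and at ωB97M-V/def2-TZVP.

How often such an estimate holds was counted on some computed cases of the class; for further cases it may hold less often.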